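Notes to self on the cycloaddition of `Cl[C:1]#[N+:2][O-:4]` and `COC(=O)[C:3](OC(C)=O)=[CH2:8]`, giving `COC(=O)[C@@:3]1(OC(C)=O)[O:4][N:2]=[C:1](Cl)[CH2:8]1`.

Start with what sits where. In the first molecule C1 carries the chlorine and is triply bonded to N2, which bears the formal positive charge; O4 hangs on N2 with the formal negative charge. In the second molecule C8 is a plain methylene end. Its neighbour C3 carries two groups, the methyl ester and the acetoxy group. In the product C3 is a stereocentre with four different neighbours: the ester carbon, the acetoxy oxygen, O4 and C8.

Now the bonds. C1-C8 forms, and O4-C3 forms as well, so a ring closes. The product ring as drawn has five members: C3, O4, N2, C1, C8. C1-N2 is drawn triple on the left and double on the right. C8-C3 drops to a single bond. The chlorine stays on C1 throughout, and the ester and acetoxy groups stay on C3.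

Questions to carry along the path. Where in the course of the bond changes does the transition state lie? How high is it? Do the two new bonds come in as a pair, or one after the other? How many stages does the path have?

Conventions, once: the level is B3LYP-D3(BJ)/def2-SVP in the gas phase and the energies are given in electronic energy, unless something else is named; a barrier is counted from the complex of the two partners; the bond orders are of Wiberg's kind, in the IAO basis.

The place to stop on the way from the reactant end is the top of the energy curve, with an eye on the two gaps that have to close, one at the methylene end and one at the substituted carbon. In the calculation, at 22% of the stretch of the path in which the bonds change the electronic energy at B3LYP-D3(BJ)/def2-SVP in the gas phase is 10.0 kcal/mol above the complex of the two partners, with C1-C8 at 2.24 Å (bond order 0.25), O4-C3 at 2.51 Å (0.13). The reacting atoms there form a ring of five atoms, with the carbonyl group of the methyl ester s-cis to the reacting C8-C3 double bond. As for its position, judged by how far the bond changes have come, the transition state is early.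

The height of the top is a barrier of 10.0 kcal/mol in electronic energy above the complex of the two partners at B3LYP-D3(BJ)/def2-SVP in the gas phase. Single points on the same geometries give a barrier of 13.2 kcal/mol in electronic energy above the complex of the two partners at ωB97M-V/def2-TZVP//B3LYP-D3(BJ)/def2-SVP in the gas phase.

Next question: the sequence of the two new bonds. For the carbon-carbon bond, C1-C8 is half changed at 37% of the stretch of the path in which the bonds change. For the oxygen-carbon bond, O4-C3 is half changed at 62% of that stretch. On the order itself, along the path O4-C3 lags behind C1-C8. On the number of stages, along the path the bonds change in one stage.

What is left to look at is the product end, where the ring is closed and the same two distances can be read again. Computed for that end, at 100% of the stretch of the path in which the bonds change the electronic energy at B3LYP-D3(BJ)/def2-SVP in the gas phase is 39.3 kcal/mol below the complex of the two partners, with C1-C8 at 1.51 Å (bond order 0.99), O4-C3 at 1.55 Å (0.84).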